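`COc1ccc([C:5]2=[CH:7][S:6][C@@H:4]2C)cc1>>COc1ccc(/[C:5]([CH:7]=[S:6])=[CH:4]\C)cc1`

`C[C@H:4]1[S:6][CH:7]=[C:5]1F>>C/[CH:4]=[C:5](\F)[CH:7]=[S:6]`

As drawn, from left to right, either reaction is a four-electron ring opening of a 2H-thiete.

Same in both, the 4-methoxyphenyl member and the fluoro member: the reactant is a four-membered ring of one sulfur and three carbons, with one ring double bond and a stereocentre carrying a methyl group and a hydrogen. Labels, same for both: the sulfur is S6, the methyl-bearing carbon C4, the ring carbon with a hydrogen C7, and the carbon with the varied group C5. The ring runs C4 to S6, S6 to C7, C7 to C5 and C5 to C4, with C7-C5 as the double bond. One bond breaks, S6-C4, and none forms. That opens the ring. S6-C7 rises to a double bond, C5-C4 rises to a double bond, and C7-C5 drops to a single bond. What differs is one group on C5: a 4-methoxyphenyl ring in one member, a fluorine atom in the other. C5 is bonded to C4, one end of the breaking bond, and is itself no end of it; both its ring bonds change order. Products: open-chain thioaldehydes, with the sulfur at one chain end, the methyl group at the other, and the varied group still on C5.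

Both levels use one set of geometries, optimised at B3LYP-D3(BJ)/def2-SVP; for either member a barrier is the height above the reactant at its lowest located minimum; the numbers compared are electronic energies in the gas phase; which barrier is the lower is said only for gaps over 1.0 kcal/mol. At M06-2X/def2-TZVP, the 4-methoxyphenyl member has a barrier of 27.9 kcal/mol and the fluoro member one of 29.0 kcal/mol: the two lie 1.1 kcal/mol apart, and the 4-methoxyphenyl member has the lower barrier. The 4-methoxyphenyl member comes to a barrier of 27.7 kcal/mol at ωB97M-V/def2-TZVP, the fluoro member to one of 28.9 kcal/mol: the two lie 1.2 kcal/mol apart, and the 4-methoxyphenyl member has the lower barrier. From M06-2X/def2-TZVP to ωB97M-V/def2-TZVP the 4-methoxyphenyl member's barrier moves by -0.2 kcal/mol and the fluoro member's by -0.1 kcal/mol: the gap (the fluoro member's barrier less the 4-methoxyphenyl member's) goes from +1.1 kcal/mol to +1.2 kcal/mol and so moves by 0.1 kcal/mol. Taking the counted pairs of the class together, 114 pairs of 91 reactions, a gap moves by 0.1 kcal/mol in the median where a barrier moves by 0.2 kcal/mol (sizes alone), and by 0.7 kcal/mol or less in eight pairs of ten; of the 71 pairs whose gap is called at M06-2X/def2-TZVP, the order at ωB97M-V/def2-TZVP is the same in 71, the reverse in none and too close to call in none; the count takes in this pair too. Where a further pair of the class comes in, carry the gap over from M06-2X/def2-TZVP to ωB97M-V/def2-TZVP unchanged and allow 0.7 kcal/mol, which covers eight cases of ten; a single barrier is another matter: its median move, 0.2 kcal/mol, is at least twice the gap's, 0.1 kcal/mol; how true either level is lies outside these numbers. With 0.1 kcal/mol, the move of this pair's gap lies within the allowance of 0.7 kcal/mol; the pair's order holds: the 4-methoxyphenyl member has the lower barrier at M06-2X/def2-TZVP and at ωB97M-V/def2-TZVP.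

How often such an estimate holds was counted on some computed cases of the class; for further cases it may hold less often.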